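`Fc1ccc([CH2:11]/[CH:9]=[CH:8]\[CH:1]=[CH:5]/[CH:10]=[CH2:3])cc1>>Fc1ccc(/[CH:11]=[CH:9]/[CH:8]=[CH:1]\[CH:5]=[CH:10]/[CH3:3])cc1`

`CC(C)(C)[CH2:11]/[CH:9]=[CH:8]\[CH:1]=[CH:5]/[CH:10]=[CH2:3]>>CC(C)(C)/[CH:11]=[CH:9]/[CH:8]=[CH:1]\[CH:5]=[CH:10]/[CH3:3]`

The pair shown is made of two reactions of a single class: from left to right as drawn, a [1,7]-sigmatropic hydrogen shift each time.

The single change between the two reactions is the group on C11: a 4-fluorophenyl group in the 4-fluorophenyl member, a tert-butyl group in the tert-butyl member. The left-hand side of each member is a chain of seven carbon atoms, in the sequence C11, C9, C8, C1, C5, C10, C3, with double bonds at C9-C8, C1-C5 and C10-C3. There C11 bears H11 and the changed group, and C3 is a methylene end. The right-hand side of each member has double bonds at C11-C9, C8-C1 and C5-C10, and C3 is a methyl end that carries the former H11. For both members, then, H11-C3 forms and H11-C11 breaks. C11-C9, C8-C1 and C5-C10 each rise to a double bond, while C9-C8, C1-C5 and C10-C3 each drop to a single bond. The changed group stands directly on C11 on both sides, and so on an atom whose bonds change. On the left-hand side that atom bears H11; on the right-hand side it is one end of the double bond C11-C9. C3, the atom that receives H11, lies six bonds along the chain from C11.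

The reaction energies compared are electronic ones, from the single level B3LYP-D3(BJ)/def2-SVP; the structures of reactants and products were optimised once, in the gas phase, and both media use them; for both members the reaction energy is taken between the reactant and the product, each at its lowest located minimum, right-hand side less left-hand side; lower means more negative or less positive, and a lower member is named only where the two differ by more than 1.0 kcal/mol.

In the gas phase the reaction energy of the 4-fluorophenyl member is -7.8 kcal/mol and that of the tert-butyl member -2.5 kcal/mol; the 4-fluorophenyl member's reaction energy is the lower of the two, by 5.3 kcal/mol.

For the reaction energy in a conductor-like polarizable continuum model of acetonitrile the calculation returns -8.0 kcal/mol for the 4-fluorophenyl member and -2.7 kcal/mol for the tert-butyl member; the 4-fluorophenyl member's reaction energy is the lower of the two, by 5.3 kcal/mol.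

Subtracting the 4-fluorophenyl member's reaction energy from the tert-butyl member's gives the energy of a formal exchange: the tert-butyl member's reaction forwards, the 4-fluorophenyl member's backwards.

The step from the gas phase to the conductor-like model of acetonitrile changes the reaction energy of the 4-fluorophenyl member by -0.2 kcal/mol and that of the tert-butyl member by -0.2 kcal/mol; the difference is +5.3 kcal/mol both times: unchanged to the tenth.

For this class the count runs over 140 pairs, which draw on 63 reactions: a reaction energy shifts by 0.2 kcal/mol in the median, a difference by 0.2 kcal/mol (sizes only); eight in ten differences change by 0.6 kcal/mol at most; for the 90 pairs that can be ranked in the gas phase, the ranking in the conductor-like model of acetonitrile is the same in 87, reversed in none and too close to call in 3; this pair is part of that count.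

If the pair is a new one of this class, carry the difference in the gas phase over unchanged; eight times out of ten the difference in the conductor-like model of acetonitrile lies within 0.6 kcal/mol of that; the ranking is kept in 87 of 90 ranked pairs; for a single reaction energy the median shift, 0.2 kcal/mol, is not above the 0.2 kcal/mol by which a difference changes; agreement between the two settings is counted; the accuracy of the continuum model is a separate matter.

The rule holds exactly here: the difference is the same to the tenth at both settings; the ranking is the same both times: the 4-fluorophenyl member lies lower in the gas phase and in the conductor-like model of acetonitrile.

How often such an estimate holds was counted on some computed cases of the class; for further cases it may hold less often.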